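Bonds to make and break, straight from `CCC[C@H:1]1[CH2:7][C:2](=O)[O:5]1>>CCC[CH:1]=[CH2:7].O=[C:2]=[O:5]`: C7-C2 and C1-O5 break, and C7-C1 and O5-C2 each rise to a double bond. The step drawn here, read from left to right, is a loss of carbon dioxide from a beta-lactone ([2+2] cycloreversion to an alkene).

Start with the reactant, `CCC[C@H:1]1[CH2:7][C:2](=O)[O:5]1`, a single molecule. It has a four-membered ring, and going round it the atoms run C1, C7, C2, O5 and back to C1. C1 carries one hydrogen and an unbranched propyl chain, and it is the stereocentre of the molecule as drawn. C7 is a plain methylene, with two hydrogens and no other substituent. C2 is the carbonyl carbon: it has no hydrogen, and its carbonyl oxygen is exocyclic and carries no label. O5 is the ring oxygen, single-bonded to C2 and to C1.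

Worth noting for later: C7-C2 and C1-O5 are opposite edges of the ring, and C7-C1 and O5-C2 are the other two edges. No pair of atoms is newly joined, as C7 and C1 are already neighbours in the ring, and so are O5 and C2. No hydrogen moves, and the propyl chain and the exocyclic oxygen are bystanders.

The ring comes apart into two molecules. In the alkene `[CH2:7]=[CH:1]CCC`, the new double bond joins C1, still bearing its hydrogen and the propyl chain, to C7, now a methylene end. The stereocentre at C1 is gone. In `O=[C:2]=[O:5]`, C2 bears two double bonds to oxygen, one to O5 and one to the unlabelled oxygen.

Counted from the reactant at its lowest located minimum; in this class one molecule passes through the saddle point; all at B3LYP-D3(BJ)/def2-SVP in the gas phase, the geometries and harmonic frequencies too. Added here is the change in zero-point energy, the energy that a molecule's vibrations keep even at absolute zero. A correction of -2.8 kcal/mol leads from 36.0 kcal/mol in electronic energy to 33.2 kcal/mol with zero-point energy. In the 170 reactions counted for this class the median correction is -2.4 kcal/mol, four in five from -2.8 kcal/mol to -2.0 kcal/mol. What to try on a further reaction of the class: take off 2.4 kcal/mol, allow a margin of 0.4 kcal/mol; at least four cases in five stayed inside that. What the median correction gives here, 33.6 kcal/mol, misses the computed 33.2 kcal/mol by 0.4 kcal/mol: inside the margin.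

How often such an estimate holds was counted on some computed cases of the class; for further cases it may hold less often.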